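In `N#CCC[N:9]1[C:7](=O)[N:8](CCC#N)[C:1]1=O>>N#CCC[N:9]=[C:7]=O.N#CCC[N:8]=[C:1]=O`, N9-C1 breaks and C7-N8 breaks. N9-C7 then rises to a double bond, and N8-C1 rises to a double bond. The reactant is a four-membered ring of alternating nitrogen and carbon atoms; both ring carbons carry a carbonyl oxygen, and both ring nitrogens carry a chain that ends in a cyano group. Each product keeps one such chain, and the two products have the same constitution. As drawn, from left to right, this step is an uncatalysed gas-phase cycloreversion of an isocyanate dimer (a 1,3-diazetidine-2,4-dione). How high is the saddle point on the way from the ring to the two products? How far does that height depend on the kind of energy quoted, and on the point from which the count starts? Where does the step end?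

Every answer needs a convention: barriers are counted from the reactant at its lowest located minimum; unless something else is named they are given in electronic energy, in the gas phase, at ωB97M-V/def2-TZVP//B3LYP-D3(BJ)/def2-SVP. For the ring opening, the calculation finds a barrier in electronic energy above the reactant at its lowest located minimum at ωB97M-V/def2-TZVP//B3LYP-D3(BJ)/def2-SVP in the gas phase that comes to 35.9 kcal/mol. The corrections now enter one at a time, beginning from the bare electronic energy. Zero-point energy is the vibrational energy that a molecule retains even at absolute zero. With this term in place, the saddle point stands at a barrier in electronic energy with zero-point energy above the reactant at its lowest located minimum at ωB97M-V/def2-TZVP//B3LYP-D3(BJ)/def2-SVP in the gas phase that comes to 33.9 kcal/mol. As a shift, going from electronic energy to electronic energy with zero-point energy at B3LYP-D3(BJ)/def2-SVP in the gas phase lowers the barrier, counted from the reactant at its lowest located minimum, by 2.0 kcal/mol. Thermal terms come next, and the count reaches a barrier in enthalpy above the reactant at its lowest located minimum at ωB97M-V/def2-TZVP//B3LYP-D3(BJ)/def2-SVP in the gas phase that comes to 34.0 kcal/mol. For this kind of energy, going from electronic energy to enthalpy at B3LYP-D3(BJ)/def2-SVP in the gas phase lowers the barrier, counted from the reactant at its lowest located minimum, by 1.9 kcal/mol. The next rung is free energy, which stands at a barrier in free energy (harmonic, 1 atm) above the reactant at its lowest located minimum at ωB97M-V/def2-TZVP//B3LYP-D3(BJ)/def2-SVP in the gas phase that comes to 33.8 kcal/mol. On this rung, going from electronic energy to free energy (harmonic, 1 atm) at B3LYP-D3(BJ)/def2-SVP in the gas phase lowers the barrier, counted from the reactant at its lowest located minimum, by 2.1 kcal/mol. What does the treatment of low modes do to the number? The calculation returns a barrier in free energy (low modes after Grimme, 1 atm) above the reactant at its lowest located minimum at ωB97M-V/def2-TZVP//B3LYP-D3(BJ)/def2-SVP in the gas phase that comes to 33.8 kcal/mol. The standard state is the final variable of this series: one entry is a barrier in free energy (harmonic, 1 M) above the reactant at its lowest located minimum at ωB97M-V/def2-TZVP//B3LYP-D3(BJ)/def2-SVP in the gas phase that comes to 33.8 kcal/mol, and its partner is a barrier in free energy (low modes after Grimme, 1 M) above the reactant at its lowest located minimum at ωB97M-V/def2-TZVP//B3LYP-D3(BJ)/def2-SVP in the gas phase that comes to 33.8 kcal/mol.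

From where is the barrier counted? Each number so far starts at the reactant at its lowest located minimum. The minimum at the reactant end of the path is a starting point of its own, and from it the climb comes out as a barrier in electronic energy above the minimum at the reactant end of the path at ωB97M-V/def2-TZVP//B3LYP-D3(BJ)/def2-SVP in the gas phase that comes to 35.6 kcal/mol.

Where does the step lead? The calculation gives a reaction energy of 8.7 kcal/mol in electronic energy between the minima at the two ends of the path at ωB97M-V/def2-TZVP//B3LYP-D3(BJ)/def2-SVP in the gas phase. The step also has a reaction energy of 5.5 kcal/mol in electronic energy between the minima at the two ends of the path at B3LYP-D3(BJ)/def2-SVP in the gas phase.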